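`C[C@@H:6]1O[CH:8]=[C:2](O)[C:4]1=O`

The atoms in which the bonds change make up a ring of four: C6, C8, C2 and C4. In the reactant, `C[C@@H:6]1O[CH:8]=[C:2](O)[C:4]1=O`, three of its sides are already bonds, namely C6-C4, C4-C2 and C2-C8. The fourth side, C6-C8, is open, and these two carbons are joined only through the ring oxygen that lies between them. C6 carries the methyl group, C4 is the carbonyl carbon, C2 bears the hydroxyl group, and C8 is the ring carbon drawn with a double bond to C2.

The product, `C[C@@H:6]1O[C@@H:8]1[C:2](O)=[C:4]=O`, keeps the same atoms in a different connectivity. C6-C8 forms, and with the oxygen that already bridges these two carbons it closes a three-membered ring. C6-C4 breaks, and the five-membered ring of the starting compound is opened by that. C4-C2 rises to a double bond, which leaves C4 doubly bonded both to C2 and to its oxygen. C2-C8 drops to a single bond, and the chain of C2 and C4 now hangs from the small ring at C8. In effect C6 leaves one end of the three-carbon unit and arrives at the other.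

The drawn structures leave several things open. How high is the barrier for such a migration? Where along the path does the transition state lie? How far along the path does each of the two bonds to C6 come to the midpoint of its change? Does the path hold any intermediate station?

Two conventions are needed for the journey. On energies, what follows is electronic energy at B3LYP-D3(BJ)/def2-SVP in the gas phase wherever nothing else is named, with each barrier counted from the minimum at the reactant end of the path. On the electronic descriptors, bond orders are Wiberg bond orders in the IAO basis and charges are IAO charges.

The place to look near the reactant end is C6 and its two partners, the one it holds and the one it is to reach: 4% into the stretch of the path in which the bonds change, the electronic energy at B3LYP-D3(BJ)/def2-SVP in the gas phase stands at 23.3 kcal/mol above the minimum at the reactant end of the path; C6-C8 is 2.16 Å long (bond order 0.01), C6-C4 is 1.74 Å long (0.82).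

From there the quantities to follow are the two bonds to C6, taken one at a time. For the bond that is given up, C6-C4 reaches half of its change at 44% of the stretch of the path in which the bonds change. For the bond that is made, C6-C8 reaches half of its change at 60% of that stretch.

The position of the saddle point comes next, and in the calculation the transition state lies at 61% of that stretch. At that place the four reacting atoms stand as follows: 61% into the stretch of the path in which the bonds change, the electronic energy at B3LYP-D3(BJ)/def2-SVP in the gas phase stands at 80.7 kcal/mol above the minimum at the reactant end of the path; C6-C8 is 1.86 Å long (bond order 0.51), C6-C4 is 2.28 Å long (0.24). As a description of its character, judged by how far the bond changes have come, the transition state is late. On the matter of intermediate stations, the path runs in one stage.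

The height of the saddle point is then the barrier of the step, and the optimised path has a barrier in electronic energy above the minimum at the reactant end of the path at B3LYP-D3(BJ)/def2-SVP in the gas phase that comes to 80.7 kcal/mol. A single-point evaluation on the same geometries yields a barrier in electronic energy above the minimum at the reactant end of the path at ωB97M-V/def2-TZVP//B3LYP-D3(BJ)/def2-SVP in the gas phase that comes to 81.2 kcal/mol.

What remains is the product end of the path, where C6 and its two carbon partners are again the things to inspect: 77% into the stretch of the path in which the bonds change, the electronic energy at B3LYP-D3(BJ)/def2-SVP in the gas phase stands at 73.9 kcal/mol above the minimum at the reactant end of the path; C6-C8 is 1.72 Å long (bond order 0.75), C6-C4 is 2.39 Å long (0.11).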